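`CS[c:5]1o[cH:7][cH:1][cH:8]1.C1CC1[CH:9]=[O:2]`

Two new bonds have to be made here, C7-C9 and C5-O2, and nothing is marked to break outright. Around them the rest reshuffles as drawn: C9-O2 drops to a single bond, C7-C1 and C8-C5 each drop to a single bond, and C1-C8 rises to a double bond. The reacting atoms C5, C8, C1, C7, C9 and O2 form a ring of six atoms at the transition state. Written out for the methylthio member, the step is `CS[c:5]1o[cH:7][cH:1][cH:8]1.C1CC1[CH:9]=[O:2]>>CS[C@:5]12O[C@H:7]([CH:1]=[CH:8]1)[C@H:9](C1CC1)[O:2]2`.

Every member pairs a five-membered ring holding one oxygen with the same aldehyde, `[O:2]=[CH:9]C1CC1`, whose C9 bears a cyclopropyl ring. The ring carbons C5 and C7 are the two that take up new partners: C7 gets C9, and C5 gets O2. C1 and C8 are the two ring carbons between them, and neither gets a new partner. The ring oxygen stays bonded to C5 and C7 and ends up as a bridge between them.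

What differs from member to member is the group on C5, directly on a reacting atom, the one that takes O2. C7 carries hydrogen in all four. The four are the methylthio member `CS[c:5]1[cH:8][cH:1][cH:7]o1`, the chloro member `Cl[c:5]1[cH:8][cH:1][cH:7]o1`, the methoxy member `CO[c:5]1[cH:8][cH:1][cH:7]o1` and the bromo member `Br[c:5]1[cH:8][cH:1][cH:7]o1`. As drawn they fall into two pairs. In the methylthio and methoxy members the atom on C5 carries a methyl group in turn; in the chloro and bromo members a lone halogen atom stands on C5, with nothing beyond it.

Open questions for later me: how high is the climb in each, how far have the two new bonds come at the saddle point, how evenly do they change, and what goes along with the barrier?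

One convention for these notes: unless something else is named, an energy here is an electronic energy at ωB97M-V/def2-TZVP on geometries from B3LYP-D3(BJ)/def2-SVP in the gas phase, and a barrier is counted from the separated molecules.

How high, then, is each climb? In the calculation, in rising order of the barrier in electronic energy above the separated molecules at ωB97M-V/def2-TZVP//B3LYP-D3(BJ)/def2-SVP in the gas phase: the methoxy member, 18.2 kcal/mol; the methylthio member, 24.1 kcal/mol; the chloro member, 26.9 kcal/mol, and the bromo member, 27.5 kcal/mol, about the same. Across the four that is a range of 9.3 kcal/mol between the lowest and the highest value of the barrier in electronic energy above the separated molecules at ωB97M-V/def2-TZVP//B3LYP-D3(BJ)/def2-SVP in the gas phase in the series. Beside it stands a range of 10.2 kcal/mol between the lowest and the highest value of the barrier in electronic energy above the separated molecules at B3LYP-D3(BJ)/def2-SVP in the gas phase in the series.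

On to the saddle points. A note on terms: by bond order is meant the Wiberg bond order in the IAO basis, at B3LYP-D3(BJ)/def2-SVP. The transition state is central in all four members.

How far have the two new bonds come in each member? On average the two forming bonds stand at 54% of their change in bond order at the transition state of the methylthio member, and on average the two forming bonds stand at 50% of their change in bond order at the transition state of the chloro member. On average the two forming bonds stand at 48% of their change in bond order at the transition state of the methoxy member, and on average the two forming bonds stand at 51% of their change in bond order at the transition state of the bromo member.

Which of the two new bonds has come further? C7-C9 is further along than C5-O2 at the transition state of the methylthio member, and C7-C9 is further along than C5-O2 at the transition state of the chloro member. C7-C9 is further along than C5-O2 at the transition state of the methoxy member, and at the transition state of the bromo member, C5-O2 is less advanced than C7-C9.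

How evenly do the bonds change? Here, in rising order of the synchronicity at the transition state: the methoxy member, 0.63, and the methylthio member, 0.68, about the same; the chloro member, 0.75, and the bromo member, 0.76, about the same.

Now one distance at a time, starting with C5-O2, the new bond that ends on the carbon with the varied group. In the optimised structures, in rising order of the length of C5-O2 at the transition state: the bromo member, 2.00 Å, and the chloro member, 2.00 Å, about the same; the methylthio member, 2.07 Å; the methoxy member, 2.11 Å.

Does the C5-O2 distance go along with the barrier here?

Among the four members, in every pair that differs in both, the lower barrier in electronic energy above the separated molecules at ωB97M-V/def2-TZVP//B3LYP-D3(BJ)/def2-SVP in the gas phase goes with the longer C5-O2 distance at the transition state.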